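`[CH2:2]=[S+:1][O-:6].FC(F)(F)[C:7]#[CH:3]>>FC(F)(F)[C:7]1=[CH:3][CH2:2][S:1][O:6]1`

`[CH2:2]=[S+:1][O-:6].COC(=O)C[C:7]#[CH:3]>>COC(=O)C[C:7]1=[CH:3][CH2:2][S:1][O:6]1`

Taken from left to right as drawn, each of the two reactions is a 1,3-dipolar cycloaddition of a sulfine (a thiocarbonyl oxide) to an alkyne.

A single group separates the two reactions: the trifluoromethyl group of the trifluoromethyl member is replaced, in the (methoxycarbonyl)methyl member, by the (methoxycarbonyl)methyl group. The left-hand side of each member holds two molecules. One is the sulfine, its methylene carbon C2 doubly bonded to S1, with a formal positive charge on S1 and a formal negative charge on O6. The other is a terminal alkyne, whose triple bond joins C3, the carbon with the hydrogen, to C7, the carbon with the varied group. The right-hand side of each member is one molecule, a five-membered ring of C7, C3, C2, S1 and O6, with no formal charges. Two bonds are new there, C2-C3 and O6-C7, and they close the ring. The double bond C2-S1 drops to a single bond, and the triple bond C3-C7 drops to a double bond. The varied group stands directly on C7, an atom whose bonds change, on both sides. On the left-hand side C7 is an alkyne carbon; on the right-hand side it is the ring carbon bonded to O6 and C3.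

For both members the reaction energy is taken between the separate, relaxed molecules of the two sides, right-hand side less left-hand side; the same structures, those optimised at B3LYP-D3(BJ)/def2-SVP, are used at both levels; neither the kind of energy nor the medium changes: each number is an electronic reaction energy in the gas phase; which member has the lower, that is the more negative, reaction energy is said only for differences above 1.0 kcal/mol. The reaction energies at B3LYP-D3(BJ)/def2-SVP are -69.7 kcal/mol (the trifluoromethyl member) and -68.2 kcal/mol (the (methoxycarbonyl)methyl member); the trifluoromethyl member's reaction energy is the lower of the two, by 1.5 kcal/mol. Taken at ωB97M-V/def2-TZVP, the reaction energy is -56.5 kcal/mol in the trifluoromethyl member's case and -54.7 kcal/mol in the (methoxycarbonyl)methyl member's, so that the trifluoromethyl member lies 1.8 kcal/mol lower. The difference, the (methoxycarbonyl)methyl member's reaction energy less the trifluoromethyl member's, is itself a reaction energy: that of a formal exchange, the (methoxycarbonyl)methyl member's reaction run forwards and the trifluoromethyl member's run backwards. The trifluoromethyl member's reaction energy shifts by +13.2 kcal/mol between B3LYP-D3(BJ)/def2-SVP and ωB97M-V/def2-TZVP; the (methoxycarbonyl)methyl member's shifts by +13.5 kcal/mol; the difference reads +1.5 kcal/mol at B3LYP-D3(BJ)/def2-SVP and +1.8 kcal/mol at ωB97M-V/def2-TZVP and so changes by 0.3 kcal/mol. Within the class (617 counted pairs from 500 reactions), a pair's difference changes by a median of 0.6 kcal/mol, against 11.7 kcal/mol for a reaction energy alone, both as sizes; in eight pairs out of ten the change is 1.9 kcal/mol or less; ranking is possible at B3LYP-D3(BJ)/def2-SVP for 470 pairs: at ωB97M-V/def2-TZVP the ranking comes out the same in 400, opposite in none, too close to call in 70; the pairs counted for the class include this pair. For a pair of the class that was not counted, take the difference at ωB97M-V/def2-TZVP to be its value at B3LYP-D3(BJ)/def2-SVP: within 1.9 kcal/mol of that value eight times out of ten; the lower member stays the lower in 400 of 470 pairs that can be ranked; single reaction energies are shifted at least twice as much, 11.7 kcal/mol against 0.6 kcal/mol in the median; the 1.9 kcal/mol reflects how the differences scatter, not how accurate either level is. This pair: a change of 0.3 kcal/mol in the difference, within the 1.9 kcal/mol that covers eight pairs in ten; the ranking is the same both times: the trifluoromethyl member lies lower at B3LYP-D3(BJ)/def2-SVP and at ωB97M-V/def2-TZVP.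

How often such an estimate holds was counted on some computed cases of the class; for further cases it may hold less often.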